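Which bonds have to be made and which broken, label by label, I read off the reaction as drawn: `c1ccc([C:4]#[N+:9][CH2-:2])cc1.N#CC[N:1]=[CH2:5]>>N#CC[N:1]1[CH2:2][N:9]=[C:4](c2ccccc2)[CH2:5]1`. The step drawn here, read from left to right, is a 1,3-dipolar cycloaddition of a nitrile ylide to an imine. The ylide, `[CH2-:2][N+:9]#[C:4]c1ccccc1`, has a formal plus charge on N9 and a formal minus charge on C2, and carries no net charge. Its C2 is a methylene end with two hydrogens, and its C4 is the nitrile carbon, which bears a phenyl ring. The imine, `[CH2:5]=[N:1]CC#N`, has a methylene end at C5, double-bonded to N1, and N1 bears a cyanomethyl group. The product side is one neutral molecule, `N#CC[N:1]1[CH2:2][N:9]=[C:4](c2ccccc2)[CH2:5]1`, with a five-membered ring holding two nitrogens and three carbons and no formal charges. Two bonds on that side are new: C4-C5 joins the nitrile carbon of the ylide to the methylene carbon of the imine, and C2-N1 joins the methylene carbon of the ylide to the imine nitrogen. No bond is lost outright. C5-N1 drops to a single bond. The triple bond between carbon and nitrogen in the ylide is drawn as a double bond in the product. The ylide supplies three of the ring atoms, C2, N9 and C4, and the imine supplies the other two, N1 and C5. Throughout this class two molecules become one; the two reaction energies told here are taken between the separate, relaxed molecules of the two sides, as the product side's energy less the reactant side's; the level is B3LYP-D3(BJ)/def2-SVP in the gas phase, for geometries and harmonic frequencies too. The electronic reaction energy of this step, -66.4 kcal/mol, becomes -60.7 kcal/mol with zero-point energy: the correction amounts to +5.7 kcal/mol. Zero-point energy is what vibrations hold even at absolute zero; where two molecules join, part of their translation and rotation turns into new vibrations, which add to the product side's zero-point energy. Over all 22,029 computed steps in which two molecules become one, whatever their class, none larger than 28 non-hydrogen atoms, the corrections have their median at +4.5 kcal/mol; +3.4 kcal/mol to +5.6 kcal/mol holds four in five; without a class to go by, the estimate is the electronic reaction energy plus 4.5 kcal/mol, give or take 1.1 kcal/mol. That margin comes from the classes counted, most of them cycloadditions, and holds less often outside them. Set apart as this class, 45 counted steps show a median correction of +5.9 kcal/mol, with +5.7 kcal/mol to +6.5 kcal/mol for four in five; this step lies at the lower end of that range. The class's rule gives a further step's reaction energy with zero-point energy as its electronic reaction energy plus 5.9 kcal/mol, give or take 0.6 kcal/mol, that range's farthest reach from its median; neither margin says how accurate a reaction energy is at this level: each measures the spread of the correction. For this step the coarser estimate is -61.9 kcal/mol, the computed value -60.7 kcal/mol: 1.2 kcal/mol away, outside the coarser rule's margin of 1.1 kcal/mol. The class's rule yields -66.4 kcal/mol plus 5.9 kcal/mol, that is -60.5 kcal/mol, and leaves 0.2 kcal/mol to the computed -60.7 kcal/mol: inside the class's margin of 0.6 kcal/mol; of the two the class's rule lands nearer.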